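Let us put the structures on the board and read off what sits where. Here is the methyl member as drawn: `C/[CH:4]=[CH:6]/[CH:9]=[CH2:1].O=[N+]([O-])[C:8]#[C:2]C(F)(F)F>>C[C@H:4]1[CH:6]=[CH:9][CH2:1][C:2](C(F)(F)F)=[C:8]1[N+](=O)[O-]`. The methoxy member starts from the diene `[CH2:1]=[CH:9]/[CH:6]=[CH:4]/OC` and meets the same alkyne, `O=[N+]([O-])[C:8]#[C:2]C(F)(F)F`. In both, C1 is the methylene end of the diene and C4 is its other end, the carbon that bears the varied group. On the alkyne, C8 bears the nitro group and C2 bears the trifluoromethyl group. Two bonds form, C1-C2 and C4-C8. The one change, methyl to methoxy, sits directly on a reacting atom.

What should that change do? From the structures one would expect the methoxy group to act as a strong donor through an oxygen lone pair. The forecaster judged the methyl group to be a weak donor. It reasoned that the methoxy diene would put a large coefficient on C1, matched to C2 as the electrophilic end of the alkyne. The forecaster concluded that the methoxy member would have the lower barrier. It also expected the donor effect to act undamped between isolated molecules and to open a definite gap.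

The setting, unless another is named: electronic energy, ωB97M-V/def2-TZVP//B3LYP-D3(BJ)/def2-SVP, the gas phase, with a barrier measured from the separated molecules. The blind forecast that the methoxy member would have the lower barrier holds: the barrier in electronic energy above the separated molecules at ωB97M-V/def2-TZVP//B3LYP-D3(BJ)/def2-SVP in the gas phase for the methyl member, 6.7 kcal/mol, is higher than that for the methoxy member, 4.8 kcal/mol. On the size of the effect, the blind forecast of 4.0 kcal/mol for the gap by which the methoxy member would lie below the other, both barriers taken in electronic energy above the separated molecules at ωB97M-V/def2-TZVP//B3LYP-D3(BJ)/def2-SVP in the gas phase, came out 2.1 kcal/mol too large. In the calculation, the barrier in electronic energy above the separated molecules at ωB97M-V/def2-TZVP//B3LYP-D3(BJ)/def2-SVP in the gas phase of the methoxy member lies 1.9 kcal/mol below that of the methyl member.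

Now we turn to the transition states, where the reacting atoms of each member form a ring of six atoms. By bond order is meant the Wiberg bond order in the IAO basis, at B3LYP-D3(BJ)/def2-SVP. The varied group stands on C4. The bond we ask about next is C4-C8. In the optimised structures, C4-C8 at the transition state of the methyl member, 2.66 Å, is shorter than that bond at the transition state of the methoxy member, 2.72 Å. At the other end of the diene we reach C1-C2, and we take each member on its own. For the methyl member, C4-C8 at the transition state of the methyl member, 2.66 Å, is longer than C1-C2, 2.23 Å. For the methoxy member, C1-C2 at the transition state of the methoxy member, 2.24 Å, is shorter than C4-C8, 2.72 Å. Reading its bond orders, at the transition state of the methoxy member, C4-C8 is less advanced than C1-C2. Stepping back to both saddle points, the two members are about the same in the C1-C2 distance, the share of its change in bond order that C1-C2 has made and the share of its change in bond order that C4-C8 has made, all at the transition state. On their place along the path, the transition state is early in both members.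

Where does each step end? By the calculation, the reaction energy in electronic energy between the separate, relaxed molecules of the two sides at ωB97M-V/def2-TZVP//B3LYP-D3(BJ)/def2-SVP in the gas phase for the methyl member, -85.5 kcal/mol, is lower than that for the methoxy member, -81.4 kcal/mol.

One more pair of barriers goes on the board, from the method behind the geometries. The barrier in electronic energy above the separated molecules at B3LYP-D3(BJ)/def2-SVP in the gas phase for the methoxy member, -2.1 kcal/mol, is lower than that for the methyl member, -0.1 kcal/mol.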